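`N[C:3](O)=[CH2:6].O=[CH2:7]`

Which bonds have to be made and broken among C3, C6, C7 and H7 in `N[C:3](O)=[CH2:6].O=[CH2:7]>>N[CH:3](O)[CH2:6][CH:7]=O`?

In this step a carbon-carbon bond forms, a carbon-hydrogen bond forms, a carbon-hydrogen bond breaks and a carbon-carbon double bond becomes a single bond; the steps of its class, steps that start from two molecules, taken from a public data set and computed anew, all share this pattern of bonds between the same elements. In the steps of one class the same bonds change and the same ones share an atom; the members have at most 10 non-hydrogen atoms.

What are the two molecules? The alkene `[CH2:6]=[C:3](N)O` has its double bond between C3 and C6. C3 bears an amino group and a hydroxyl group, and C6 is a methylene end. The aldehyde `[CH2:7]=O` is formaldehyde: C7 is its carbonyl carbon and bears two hydrogens, one of them H7.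

Which atoms change partners? C6 of the alkene meets C7 of formaldehyde, and C6-C7 forms. H7 passes from C7 to C3: C7-H7 breaks and C3-H7 forms. C3-C6 drops to a single bond.

What shape do the reacting atoms take at the saddle point? C3, C6, C7 and H7 form a ring of four atoms there.

What is new in the product? `N[CH:3](O)[CH2:6][CH:7]=O` is an aldehyde with a chain of three carbons, joined through the new C6-C7 bond. C3 now bears the former H7 beside its amino and hydroxyl groups, and C7 is an aldehyde carbon with one hydrogen.

Gas phase, electronic energies, barriers from the separated molecules; the geometries come from B3LYP-D3(BJ)/def2-SVP.

The barrier of this step: 40.9 kcal/mol at M06-2X/def2-TZVP; 40.4 kcal/mol at ωB97M-V/def2-TZVP; the move, -0.5 kcal/mol. Of its class 86 steps are computed alike: for them that move has a median of -0.3 kcal/mol, and eight of ten lie between -1.8 kcal/mol and +0.8 kcal/mol: this step lies inside that span. From M06-2X/def2-TZVP to ωB97M-V/def2-TZVP the class hardly moves in the median, by -0.3 kcal/mol; a next step of this class computed alike is best given the allowance: 1.5 kcal/mol around its barrier at M06-2X/def2-TZVP with the median added, which held for eight of ten or more of the counted steps. Taken as it is, this step's barrier at M06-2X/def2-TZVP misses the one at ωB97M-V/def2-TZVP by 0.5 kcal/mol; the sum with the median, 40.6 kcal/mol, is 0.2 kcal/mol off, within the allowance. This step is itself among the 86 steps counted.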